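Three bonds have to be made or broken in `[H]/[N:5]=[C:2](\C(N)=O)[CH:7](N)[NH2:6]>>NC(=O)[C:2]1([NH2:6])[NH:5][CH:7]1N`: C2-N6 forms, C7-N5 forms and C7-N6 breaks. A class means here the same pattern of bonds that form, break or change their order, between the same elements; its members are steps of two public data sets, computed anew.

What is the reactant? It is an open chain built on two bonded carbons, C2 and C7. C2 is an imine carbon: it carries a double bond to N5, and N5 bears one hydrogen. The third neighbour of C2 is the carbonyl carbon of a primary carboxamide group, and none of that group's bonds changes. C7 is a saturated carbon with one hydrogen and two amino groups. One of these is N6, with its two hydrogens; the other carries no label and stays on C7.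

Which atoms change their partners? N6 is bonded to C7 in the reactant and to C2 in the product, so the amino group changes carbon. N5 has C2 as its only carbon partner in the reactant, and in the product it is bonded to C7 as well. N6 has two hydrogens on both sides of the arrow, N5 has one, and C7 has one.

What shape do the reacting atoms take on the way? At the saddle point C2, N5, C7 and N6 form a ring of four atoms.

What is new in the product? C2-N5 drops to a single bond, and a three-membered ring of C2, N5 and C7, an aziridine, stands in the place of the open chain. C2 now bears N6 and the carboxamide group besides its two ring bonds; C7 bears its hydrogen and the unlabelled amino group.

Counted from the minimum at the reactant end of the path: electronic energies, gas phase, geometries from B3LYP-D3(BJ)/def2-SVP throughout. The barrier of this step: 50.5 kcal/mol at B3LYP/def2-SVP; 50.0 kcal/mol at B3LYP-D3(BJ)/def2-SVP; the move, -0.5 kcal/mol. For that change the class's median is -0.6 kcal/mol over 101 steps computed alike; eight of ten lie between -1.7 kcal/mol and +0.2 kcal/mol; this step lies inside that span. In eight of ten or more of these steps the class's median, added to the barrier at B3LYP/def2-SVP, gave the barrier at B3LYP-D3(BJ)/def2-SVP to within 1.1 kcal/mol: on a next step of the class computed alike allow for that much. For this step the sum is 49.9 kcal/mol and the barrier at B3LYP-D3(BJ)/def2-SVP 50.0 kcal/mol: 0.1 kcal/mol apart, within the allowance; without the median added the miss is 0.5 kcal/mol; this step is itself among the 101 steps counted.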